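The drawn step `C1C[N+:2]([O-:1])=[CH:5]C1.CC[N:3]=[C:6]=S>>CC[N:3]1[C@H:5]2CCC[N:2]2[O:1][C:6]1=S` has to make two bonds, C5-N3 and O1-C6. The step drawn here, read from left to right, is a 1,3-dipolar cycloaddition of a nitrone to an isothiocyanate. This way round at the carbon-nitrogen double bond is one of several ways in which these two partners could add: at either double bond of the isothiocyanate group, and either way round at each; calculation alone does not settle which way such partners take in an experiment. Turning to the molecules, partner A is `[O-:1][N+:2]1=[CH:5]CCC1`, which bears O1, N2 and C5, and partner B is `CC[N:3]=[C:6]=S`, which bears N3 and C6.

In partner A, N2 and C5 are joined by a double bond inside a ring of five atoms. N2 bears a formal positive charge, and O1, bonded to N2, bears a formal negative charge. C5 carries one hydrogen and has two ring neighbours, N2 and a methylene carbon. In partner B, the ethyl group stands on N3, and C6 is doubly bonded both to N3 and to sulfur. C5-N2 drops to a single bond. N3-C6 drops to a single bond as well. The sulfur stays doubly bonded to C6, and the product holds O1, N2, C5, N3 and C6 in a new ring, with the ethyl group on N3.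

Do both new bonds take shape in the same measure, or does one of them run ahead? Which partner gives electrons to the other on the way? What does it cost to bend each molecule, and how high is the climb?

The optimised saddle point has a single imaginary frequency of 199i cm-1 and shows C5-N3 at 2.47 Å and O1-C6 at 1.68 Å at the transition state. By bond order is meant the Wiberg bond order in the IAO basis, by charge the IAO charge, at B3LYP-D3(BJ)/def2-SVP. In these terms, the bond order of C5-N3 at the transition state, 0.13, is smaller than that of O1-C6, 0.58. O1-C6 has covered 55% of the way to its product bond order at the transition state, whereas C5-N3 has covered 13% of the way to its product bond order. On the question of sequence, along the path C5-N3 lags behind O1-C6, and along the path the bonds change in one stage. The saddle point is early, and on average the two forming bonds stand at 34% of their change in bond order at the transition state. Of the double bonds named above, the calculation finds a C5-N2 bond order of 1.56 and an N3-C6 bond order of 1.73.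

Which way has charge moved by this point? Partner A has given up 0.38 e of charge at the transition state, and partner B has taken up 0.38 e of charge at the transition state.

The height of the step comes next. The level is ωB97M-V/def2-TZVP//B3LYP-D3(BJ)/def2-SVP in the gas phase and the energies are given in electronic energy, unless something else is named; a barrier is counted from the complex of the two partners. The calculation gives an 18.6 kcal/mol barrier at ωB97M-V/def2-TZVP//B3LYP-D3(BJ)/def2-SVP in the gas phase, in electronic energy, above the complex of the two partners.

What does it cost to bend each partner into its shape at the saddle point? The electronic distortion energy of partner B at B3LYP-D3(BJ)/def2-SVP in the gas phase, 28.8 kcal/mol, is larger than that of partner A, 7.6 kcal/mol. The 7.6 kcal/mol of electronic energy to distort partner A, the 28.8 kcal/mol of electronic energy to distort partner B and the electronic interaction energy of -25.8 kcal/mol between them add up to the barrier of 10.6 kcal/mol in electronic energy above the separated molecules at B3LYP-D3(BJ)/def2-SVP in the gas phase.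

Where does the step end? The path closes with a -22.6 kcal/mol reaction energy at ωB97M-V/def2-TZVP//B3LYP-D3(BJ)/def2-SVP in the gas phase, in electronic energy, between the minima at the two ends of the path.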